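A pyridine ring sits in the middle of this molecule, and two of its neighbouring carbons each carry a benzene ring: `[c:4]1(-[c:2]2[c:1](ccc(Cl)[cH:6]2)[O:10]Cc2ccccc2)[cH:3]cn[cH:5][c:11]1-[c:12]1cc(C(=O)O)cc[cH:9]1`. Through C11-C12 the pyridine holds a benzoic acid ring, with the carboxylic acid group two ring bonds away from C12. Through C4-C2 it holds a second benzene ring, which has a benzyl ether at C1, joined by way of O10, and a chlorine on the ring carbon bonded to C6. The benzyl group ends in a further benzene ring, hanging from O10 by one methylene carbon. On the pyridine, C5 lies between C11 and the ring nitrogen, and C3 lies one carbon away from that nitrogen on the other side.

A neural network potential named OrbMol v2 produced both energies and geometries. Our interest here is C4-C2, the link between the pyridine and the chlorinated ring. The motion is a rotation about the bond that joins two aromatic rings, by way of the flat form. Next to the axis, C11 bears an aryl ring, C3 bears a hydrogen, C1 bears an ether oxygen and C6 bears a hydrogen.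

That leaves several things the drawing cannot settle. Which edge of one ring goes past which edge of the other? How far do the two rings lean from each other at each end of the motion? Does the bond length at the axis change along the way? Which atoms come nearest on each edge? Does the benzoic acid ring stay still meanwhile? What does the crossing cost, and do the two ends come out level?

Start with the shape. At the transition state C11 faces C6 and C3 faces C1. The twist of one ring against the other moves from about 85° through 0° in the transition state to about 60°. At the transition state the torsion angle C11-C4-C2-C1 comes to -179°. In the form it leaves C4-C2 is 1.49 Å, at the transition state 1.51 Å, in the form it reaches 1.49 Å.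

Now look at each edge in turn. C12 is the benzoic acid carbon bonded to C11, H6 is the hydrogen on C6, H3 is the hydrogen on C3, and O10 is the ether oxygen on C1. On the edge where C11 faces C6, the closest contact at the saddle point is C12···H6 at 2.12 Å. Where C3 passes C1, the nearest approach is H3···O10 at 1.96 Å. A turn about C12-C11 comes with the motion.

Then the energies. Barriers start from the first minimum, as gas-phase electronic energy, unless noted. The path makes a climb of 12.3 kcal/mol in electronic energy to the saddle point and carries 13.0 kcal/mol as the free energy of activation at 298 K (low modes treated after Grimme). The path began from a single starting conformer. The end minus the start comes to 0.8 kcal/mol in electronic energy, and the two count as level. The potential stands in for ωB97M-V/def2-TZVPD. In free energy at 298 K, the end minus the start is -0.2 kcal/mol. The passage with C11 facing C1 was not computed.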